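Formyl member: `O=C[C:5]1=[C:8](C(F)(F)F)[C@@H:9]2CC[C@H:6]1[C:1]2=[O:2]>>O=C[C:5]1=[CH:6]CC[CH:9]=[C:8]1C(F)(F)F.[C-:1]#[O+:2]`. Propyl member: `CCC[C:5]1=[C:8](C(F)(F)F)[C@H:9]2CC[C@@H:6]1[C:1]2=[O:2]>>CCC[C:5]1=[CH:6]CC[CH:9]=[C:8]1C(F)(F)F.[C-:1]#[O+:2]`. Taken from left to right as drawn, the one reaction is a cheletropic loss of carbon monoxide from a cyclic ketone to a diene and so is the other.

Both reactions start from the same kind of molecule: a bridged bicyclic ketone built on a six-membered carbon ring, with a trifluoromethyl group on the ring double bond. In each, the carbonyl carbon C1 bridges C6 and C9, while C5 and C8 are the two carbons of that double bond, C8 bearing the trifluoromethyl group. That ketone is all that stands on the left-hand side. The right-hand side holds two molecules: a cyclohexadiene and carbon monoxide, whose carbon is C1 and whose oxygen is O2.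

The bond changes are the same in the formyl member and the propyl member. C9-C1 and C6-C1 break, leaving C1 with no bond to the ring. C9-C8 rises to a double bond, C5-C6 rises to a double bond, and C8-C5 drops to a single bond. C1-O2, double in the ketone, is triple in carbon monoxide. The four diene carbons are C6, C5, C8 and C9, in that order.

The one group that changes is the substituent on C5: a formyl group in the formyl member, a propyl group in the propyl member. On both sides it stands on C5, itself an atom whose bonds change. On the left-hand side, C5 is next to C6, which holds one of the bonds to C1; on the right-hand side, C5 is an inner carbon of the diene.

Only the level changes; the reaction energies stay electronic and in the gas phase; reaction energies are ranked with their signs, the more negative being the lower, and not ranked at 1.0 kcal/mol or less apart; either member's reaction energy is a difference between the separate, relaxed molecules of the two sides: right-hand side less left-hand side; reactants and products keep the structures optimised at B3LYP-D3(BJ)/def2-SVP, at whichever level their energy is computed.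

At B3LYP-D3(BJ)/def2-SVP, 10.2 kcal/mol is computed as the reaction energy of the formyl member, 12.3 kcal/mol as that of the propyl member; the formyl member's reaction energy is the lower of the two, by 2.1 kcal/mol.

For the reaction energy at B3LYP-D3(BJ)/def2-TZVP the calculation returns 4.5 kcal/mol for the formyl member and 6.5 kcal/mol for the propyl member, so that the formyl member lies 2.0 kcal/mol lower.

The difference, the propyl member's reaction energy less the formyl member's, is itself a reaction energy: that of a formal exchange, the propyl member's reaction run forwards and the formyl member's run backwards.

Between B3LYP-D3(BJ)/def2-SVP and B3LYP-D3(BJ)/def2-TZVP the shifts in reaction energy are -5.7 kcal/mol for the formyl member, -5.8 kcal/mol for the propyl member; the difference between the two changes by 0.1 kcal/mol, from +2.1 kcal/mol to +2.0 kcal/mol.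

For 320 pairs from 264 reactions of the class, by size, reaction energies shift by 6.2 kcal/mol in the median and differences change by 0.3 kcal/mol; eight in ten differences change by no more than 0.7 kcal/mol; 192 pairs can be ranked at B3LYP-D3(BJ)/def2-SVP, and at B3LYP-D3(BJ)/def2-TZVP the ranking is unchanged in 162, reversed in 1 and lost, as too close, in 29; that count includes this pair.

On a further pair from this class, the difference at B3LYP-D3(BJ)/def2-SVP serves as the estimate at B3LYP-D3(BJ)/def2-TZVP, to within 0.7 kcal/mol eight times out of ten; the lower member stays the lower in 162 of 192 pairs that can be ranked; the 0.3 kcal/mol of a difference compares with 6.2 kcal/mol for a reaction energy on its own: at least double; the counts compare one setting with the other and give no verdict on either level.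

This pair: a change of 0.1 kcal/mol in the difference, within the 0.7 kcal/mol that covers eight pairs in ten; and the formyl member keeps the lower reaction energy from B3LYP-D3(BJ)/def2-SVP to B3LYP-D3(BJ)/def2-TZVP.

How often such an estimate holds was counted on some computed cases of the class; for further cases it may hold less often.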